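The step `CS[C:4](=[S:9])[O:1][C@H:7](CCC1CC1)[CH3:5]>>CS[C:4]([SH:9])=[O:1].C1CC1CC[CH:7]=[CH2:5]` asks for one bond to be made and two to be broken: H5-S9 forms, while H5-C5 and C7-O1 break. The step drawn here, read from left to right, is a Chugaev elimination. In the reactant, C4 carries doubly bonded S9, singly bonded O1 and a methylthio group. O1 leads on to C7, which bears the methyl carbon C5 and a chain ending in a cyclopropane ring; H5 is one of the hydrogens on C5. With H5 and O1 gone from this pair of carbons, C5-C7 rises to a double bond. On the other side, O1-C4 rises to a double bond and C4-S9 drops to a single bond. At the saddle point the reacting atoms S9, C4, O1, C7, C5 and H5 form a ring of six atoms. The saddle point and the minima on both sides were optimised at B3LYP-D3(BJ)/def2-SVP; each other level is a single point on those geometries. How high is the barrier at each level? What does each level give for the reaction energy? How far does each barrier stand from that of the geometry's own level? The setting, unless another is named: electronic energy, B3LYP-D3(BJ)/def2-SVP, the gas phase, with a barrier measured from the reactant at its lowest located minimum. In the calculation, with the saddle point and the minima on both sides kept as optimised at B3LYP-D3(BJ)/def2-SVP, the barrier in electronic energy above the reactant at its lowest located minimum in the gas phase comes to 37.2 kcal/mol at B3LYP-D3(BJ)/def2-SVP, 37.5 kcal/mol at B3LYP-D3(BJ)/6-31G(d), 35.0 kcal/mol at B3LYP-D3(BJ)/def2-TZVP, 39.8 kcal/mol at PBE0-D3(BJ)/def2-SVP, 38.1 kcal/mol at PBE0-D3(BJ)/def2-TZVP and 41.2 kcal/mol at ωB97X-D/def2-TZVP.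

Now the reaction energies. The geometry's own level yields a 19.5 kcal/mol reaction energy between the separate, relaxed molecules of the two sides, in electronic energy at B3LYP-D3(BJ)/def2-SVP in the gas phase. Single points on the same geometries bring a 22.7 kcal/mol reaction energy between the separate, relaxed molecules of the two sides, in electronic energy at B3LYP-D3(BJ)/6-31G(d)//B3LYP-D3(BJ)/def2-SVP in the gas phase and a 13.7 kcal/mol reaction energy between the separate, relaxed molecules of the two sides, in electronic energy at B3LYP-D3(BJ)/def2-TZVP//B3LYP-D3(BJ)/def2-SVP in the gas phase. The next two levels supply a 23.4 kcal/mol reaction energy between the separate, relaxed molecules of the two sides, in electronic energy at PBE0-D3(BJ)/def2-SVP//B3LYP-D3(BJ)/def2-SVP in the gas phase and an 18.4 kcal/mol reaction energy between the separate, relaxed molecules of the two sides, in electronic energy at PBE0-D3(BJ)/def2-TZVP//B3LYP-D3(BJ)/def2-SVP in the gas phase. The remaining level supplies a 15.7 kcal/mol reaction energy between the separate, relaxed molecules of the two sides, in electronic energy at ωB97X-D/def2-TZVP//B3LYP-D3(BJ)/def2-SVP in the gas phase.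

The shifts of the barrier come in the same order of levels. For the first single point, with B3LYP-D3(BJ)/def2-SVP as the reference, B3LYP-D3(BJ)/6-31G(d)//B3LYP-D3(BJ)/def2-SVP moves the barrier, counted from the reactant at its lowest located minimum, by no more than 0.3 kcal/mol, in electronic energy in the gas phase: the two values count as about the same. For the second, with B3LYP-D3(BJ)/def2-SVP as the reference, B3LYP-D3(BJ)/def2-TZVP//B3LYP-D3(BJ)/def2-SVP gives a barrier, counted from the reactant at its lowest located minimum, that is 2.2 kcal/mol lower, in electronic energy in the gas phase. For the third, with B3LYP-D3(BJ)/def2-SVP as the reference, PBE0-D3(BJ)/def2-SVP//B3LYP-D3(BJ)/def2-SVP gives a barrier, counted from the reactant at its lowest located minimum, that is 2.6 kcal/mol higher, in electronic energy in the gas phase. For the fourth, with B3LYP-D3(BJ)/def2-SVP as the reference, PBE0-D3(BJ)/def2-TZVP//B3LYP-D3(BJ)/def2-SVP moves the barrier, counted from the reactant at its lowest located minimum, by no more than 0.9 kcal/mol, in electronic energy in the gas phase: the two values count as about the same. For the fifth, with B3LYP-D3(BJ)/def2-SVP as the reference, ωB97X-D/def2-TZVP//B3LYP-D3(BJ)/def2-SVP gives a barrier, counted from the reactant at its lowest located minimum, that is 4.0 kcal/mol higher, in electronic energy in the gas phase.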